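Which groups sit on or next to the reacting atoms? The step is drawn as `Fc1cc(F)cc(-c2cc[c:1]([N:3]=[N+:7]=[N-:9])[n:8]c2)c1>>Fc1cc(F)cc(-c2cc[c:1]3[n:3][n:7][n:9][n:8]3c2)c1`. The azide chain stands on C1 and runs through N3 and N7 to N9 at its end. C1 is bonded to the ring nitrogen N8. A difluorophenyl group sits on a ring carbon that is bonded neither to C1 nor to N8.

What has to happen? One bond forms, N8-N9, so a ring of five atoms closes onto the six-membered ring. As drawn, from left to right, this step is an azide-tetrazole ring closure.

What should the closure cost? The forecaster reasoned that the barrier would come mainly from bending the azide and bringing N9 within bonding distance of N8. It assumed that the reacting atoms lay in one rigid plane and expected the geometric cost to be small. The forecaster reasoned that the fluorine atoms would pull electron density from N8 and make the closed form somewhat less stable. It concluded that the fused tetrazole would end slightly below the open azide.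

How high is the barrier? Unless something else is named, an energy here is an electronic energy at ωB97M-V/def2-TZVP on geometries from B3LYP-D3(BJ)/def2-SVP in the gas phase, and a barrier is counted from the reactant at its lowest located minimum. The calculation gives the closure a 20.3 kcal/mol barrier in electronic energy above the reactant at its lowest located minimum at ωB97M-V/def2-TZVP//B3LYP-D3(BJ)/def2-SVP in the gas phase. The blind forecast of 24.0 kcal/mol for the barrier in electronic energy above the reactant at its lowest located minimum at ωB97M-V/def2-TZVP//B3LYP-D3(BJ)/def2-SVP in the gas phase was 3.7 kcal/mol too high.

What do the other kinds of energy make of it? Zero-point energy is the first correction, and the step then has a 19.8 kcal/mol barrier in electronic energy with zero-point energy above the reactant at its lowest located minimum at ωB97M-V/def2-TZVP//B3LYP-D3(BJ)/def2-SVP in the gas phase. Enthalpy comes next, with a 19.2 kcal/mol barrier in enthalpy above the reactant at its lowest located minimum at ωB97M-V/def2-TZVP//B3LYP-D3(BJ)/def2-SVP in the gas phase. The harmonic treatment then brings a 20.6 kcal/mol barrier in free energy (harmonic, 1 atm) above the reactant at its lowest located minimum at ωB97M-V/def2-TZVP//B3LYP-D3(BJ)/def2-SVP in the gas phase. The treatment of low modes after Grimme gives each vibration an entropy between that of a harmonic oscillator and that of a free rotor, closer to the rotor the softer the vibration, while zero-point energy and enthalpy stay harmonic. With it the step has a 20.4 kcal/mol barrier in free energy (low modes after Grimme, 1 atm) above the reactant at its lowest located minimum at ωB97M-V/def2-TZVP//B3LYP-D3(BJ)/def2-SVP in the gas phase. The standard state is the last thing to vary, and the closure shows a 20.6 kcal/mol barrier in free energy (harmonic, 1 M) above the reactant at its lowest located minimum at ωB97M-V/def2-TZVP//B3LYP-D3(BJ)/def2-SVP in the gas phase and a 20.4 kcal/mol barrier in free energy (low modes after Grimme, 1 M) above the reactant at its lowest located minimum at ωB97M-V/def2-TZVP//B3LYP-D3(BJ)/def2-SVP in the gas phase.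

From where is the climb counted? The minimum at the reactant end of the path is a starting point of its own, and from it the closure has a 20.4 kcal/mol barrier in electronic energy above the minimum at the reactant end of the path at ωB97M-V/def2-TZVP//B3LYP-D3(BJ)/def2-SVP in the gas phase.

Where does the step lead? It ends at `Fc1cc(F)cc(-c2ccc3nnnn3c2)c1`. The blind forecast of -3.0 kcal/mol for the reaction energy in electronic energy between the separate, relaxed molecules of the two sides at ωB97M-V/def2-TZVP//B3LYP-D3(BJ)/def2-SVP in the gas phase was 0.7 kcal/mol too high, which counts as a hit. The path shows a reaction energy of -3.6 kcal/mol in electronic energy between the minima at the two ends of the path at ωB97M-V/def2-TZVP//B3LYP-D3(BJ)/def2-SVP in the gas phase. The two sides have a reaction energy of -3.7 kcal/mol in electronic energy between the separate, relaxed molecules of the two sides at ωB97M-V/def2-TZVP//B3LYP-D3(BJ)/def2-SVP in the gas phase. The optimisation yields a reaction energy of 2.2 kcal/mol in electronic energy between the minima at the two ends of the path at B3LYP-D3(BJ)/def2-SVP in the gas phase.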